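Notes to self, so I can rebuild this step from the drawing: `C[C:5]1=[CH:1][CH:4]=[C:2]([N+](=O)[O-])[CH2:7][CH2:13]1.[CH2:10]=[CH2:9]>>C[c:5]1[cH:1][cH:4][c:2]([N+](=O)[O-])[cH:7][cH:13]1.[CH3:10][CH3:9]`.

Start with what sits around the reacting atoms. The hydrogens that move are H7 on C7 and H13 on C13, and C7 and C13 are neighbours in the ring. C7 is bonded to C2, which carries the nitro group. C13 is bonded to C5, which carries the methyl group. C9 and C10 carry hydrogens and no substituent. Partner A is `C[C:5]1=[CH:1][CH:4]=[C:2]([N+](=O)[O-])[CH2:7][CH2:13]1`, which bears C1, C2, H13, C4, C5, H7, C7 and C13, and partner B is `[CH2:10]=[CH2:9]`, which bears C9 and C10. The step drawn here, read from left to right, is a transfer of two hydrogens from a dihydroarene to an alkene, drawn as one step.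

Bookkeeping from the drawing: two bonds form, H7-C10 and H13-C9, and two break, H7-C7 and C13-H13. C10-C9 drops to a single bond. The ring of partner A ends up as `Cc1ccc([N+](=O)[O-])cc1`, and partner B ends up as `CC`.

Open questions. Do H7 and H13 move as a pair, or one at a time? Does the ring carbon beside the nitro-bearing carbon behave differently from the one beside the methyl-bearing carbon? Which partner gives electrons? How high is the climb, and where does it end?

Go to the saddle point. Take the forming pair: H7-C10 at the transition state, 1.46 Å, and H13-C9, 1.45 Å, are about the same. Now the ring side, where C13-H13 at the transition state, 1.32 Å, is longer than H7-C7, 1.28 Å. For comparison, the ring of partner A has H7-C7 at 1.10 Å at the reactant end of the path and C13-H13 at 1.11 Å.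

Lengths alone leave open how far each bond has come, so bond orders are next. Bond orders are Wiberg bond orders in the IAO basis and charges are IAO charges, at B3LYP-D3(BJ)/def2-SVP. On the forming side, the bond order of H7-C10 at the transition state, 0.37, and that of H13-C9, 0.40, are about the same. On the ring side, the bond order of H7-C7 at the transition state, 0.56, and that of C13-H13, 0.52, are about the same. Partner B's own carbon-carbon link shows a bond order of 1.43 for C10-C9 at the transition state. On average the four forming and breaking bonds stand at 41% of their change in bond order, and this is a central transition state.

Now the pair question. Along the path the bonds change in one stage. Along the path H13-C9 and H7-C10 change together, and along the path C13-H13 and H7-C7 change together.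

Electrons next, with the frontier orbitals as the place to look: the gap from the HOMO of partner B to the LUMO of partner A at B3LYP-D3(BJ)/def2-SVP, 5.0 eV, is smaller than the gap from the HOMO of partner A to the LUMO of partner B at B3LYP-D3(BJ)/def2-SVP, 6.7 eV. Then the charges on the two partners: partner A has given up 0.06 e of charge at the transition state, and partner B has taken up 0.06 e of charge at the transition state.

That leaves the energy. The setting, unless another is named: electronic energy, ωB97M-V/def2-TZVP//B3LYP-D3(BJ)/def2-SVP, the gas phase, with a barrier measured from the complex of the two partners. The climb comes out as a barrier of 36.7 kcal/mol in electronic energy above the complex of the two partners at ωB97M-V/def2-TZVP//B3LYP-D3(BJ)/def2-SVP in the gas phase. For the far end of the step, the calculation has a reaction energy of -35.7 kcal/mol in electronic energy between the minima at the two ends of the path at ωB97M-V/def2-TZVP//B3LYP-D3(BJ)/def2-SVP in the gas phase.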